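`C[C@H:4]1[CH2:5][C:1](c2ccc(C(F)(F)F)cc2)=[N:2]1`

The bonds to follow are C5-C4, C5-C1, N2-C4 and C1-N2, in the reaction `C[C@H:4]1[CH2:5][C:1](c2ccc(C(F)(F)F)cc2)=[N:2]1>>C/[CH:4]=[N:2]\[C:1](c1ccc(C(F)(F)F)cc1)=[CH2:5]`. The step drawn here, read from left to right, is a four-electron ring opening of a 1-azetine. The reactant, `C[C@H:4]1[CH2:5][C:1](c2ccc(C(F)(F)F)cc2)=[N:2]1`, holds a four-membered ring of one nitrogen and three carbons. Around that ring, C1 is doubly bonded to N2, N2 is singly bonded to C4, C4 is singly bonded to C5, and C5 is singly bonded to C1. The product, `[CH2:5]=[C:1](/[N:2]=[CH:4]\C)c1ccc(C(F)(F)F)cc1`, is an open chain in which C5, C1, N2 and C4 stand in a row. Reactant and product are isomers.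

One bond breaks in this step: C5-C4 breaks, and this is the ring bond between the two carbons that carry hydrogen. No bond forms between atoms that are apart in the reactant. The remaining three changes are changes of order between atoms that stay joined. C5-C1 rises to a double bond. N2-C4 rises to a double bond. C1-N2 drops to a single bond. Read along the row from C5 through C1 and N2 to C4, the drawn bonds run single, double, single in the reactant and double, single, double in the product. No hydrogen changes its carbon.

The groups on these atoms are few. C1 bears a phenyl ring, and the para position of that ring carries a trifluoromethyl group; this aryl group stays on C1 in the product, where C1 is the inner carbon of the carbon-carbon double bond. C4 bears a methyl group and one hydrogen. In the reactant C4 is the sole stereocentre, drawn with a defined configuration; in the product C4 is a doubly bonded carbon with the same methyl group and hydrogen, and the stereocentre is gone. C5 bears two hydrogens and no other group, and in the product it is the methylene end of the chain. N2 bears neither a group nor a hydrogen in either structure, and it stands between C1 and C4 in both. The aryl-bearing carbon and the methyl-bearing carbon are thus the two neighbours of N2 on each side of the arrow.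

At B3LYP-D3(BJ)/def2-SVP in the gas phase: electronic energies, counted from the minimum at the reactant end of the path; a bond's progress is the share made of its change in Wiberg bond order between the path's two ends. 38.1 kcal/mol up to the saddle point, -2.8 kcal/mol from end to end of the path. The saddle point has C5-C4 at 2.16 Å (bond order 0.54). There the breaking bond has come 47% of its way; in its class, 284 steps computed alike, the median is 46% and eight of ten lie between 44% and 50%: this step lies inside that span. Halved at the median of their reaction energies, -6.2 kcal/mol, these steps show a median of 45% at the saddle points of the more downhill half and of 47% in the other half: in this class the bonds have come less far at the saddle points of the more downhill steps; this step is of the less downhill half. Three classes, computed alike and ordered by their median reaction energies, each with that median and, behind it, the median of how far the bonds have come at its saddle points: 65 steps of the kind a loss of carbon dioxide from a dioxazolone to an isocyanate (the Lossen type): -46.0 kcal/mol, 45%; 37 steps of the kind a transfer of two hydrogens from formic acid to an imine, drawn as one step: -17.3 kcal/mol, 50%; this step's own class, 284 steps: -6.2 kcal/mol, 46%. Eight of ten or more of the steps of this step's class keep within 4 points of its median; allow for as much on a next step of the class; less far the more downhill that next step is.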